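On seeing the structures, the forecaster thought of a shift of a carbon group from one carbon to its neighbour. The starting material is `[H]/N=C\C(=C=C)[C-]=[NH2+]`, with labels `[H]/N=[CH:7]\[C:2](=[C:5]=C)[C-:6]=[NH2+:3]`. C2 is the substituted end carbon of an allene. It carries C7, the carbon of the imine group, and C6, which is drawn with a negative charge beside a positively charged N3. The product is `[H]/N=[CH:7]\[C:5](=C)[C:2]#[C:6][NH2:3]`, drawn without formal charges. In it C7 is attached to C5, and C2 and C6 share a triple bond that ends in an amino group.

The forecaster reasoned that cancelling the drawn charges would release a good deal of energy. It reasoned that a high-lying starting material and a much more stable product should put the transition state early. The forecaster pictured C7 bridging C2 and C5 in a three-membered arrangement. It expected the old bond to C2 to be only slightly stretched there, and it expected the new bond to C5 to be still long. The forecaster judged that the imine carbon should bridge easily, and it thought that its pi system could reach both carbons at once. The forecaster concluded that the climb should be small, and it assumed that some rearranging of the carbanion and allene pi systems would still cost something.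

Now to what the calculation says about the saddle point, starting with its geometry. The optimised structure is a true transition state with a single imaginary frequency of 728i cm-1. Three of the labelled atoms, C2, C5 and C7, make up a ring in it. The bond that C7 gives up starts as C7-C2 measuring 1.50 Å at the reactant end of the path. At the saddle point the same bond appears as C7-C2 measuring 1.69 Å at the transition state. For this breaking bond, the forecast of 1.60 Å for C7-C2 is 0.09 Å shorter than the calculated value and counts as a hit. The bond that C7 takes up comes out as C5-C7 measuring 1.87 Å, on its way to C5-C7 measuring 1.50 Å at the product end of the path. The blind forecast of 2.05 Å for C5-C7 at the transition state is 0.18 Å longer than the calculated value.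

Lengths are one view of the bridge, and bond orders are another. A word on terms: by bond order is meant the Wiberg bond order in the IAO basis, by charge the IAO charge, at B3LYP-D3(BJ)/def2-SVP. The two bonds to C7 show a bond order of 0.44 for C5-C7 at the transition state and a bond order of 0.59 for C7-C2. The backbone of the molecule takes part as well, with a bond order of 1.44 for C5-C2, a bond order of 1.61 for C2-C6 and a bond order of 1.46 for N3-C6. Counted as progress, the two forming and breaking bonds have made 43% of their change in bond order on average. On the course of the path, along the path the bonds change in one stage. Where the saddle point sits on that path is the next question: the blind forecast that the transition state would be early does not hold: the transition state is central.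

That leaves the energies. As a convention, energies are given in electronic energy at M06-2X/def2-TZVP//B3LYP-D3(BJ)/def2-SVP in the gas phase, unless something else is named, and a barrier is counted from the minimum at the reactant end of the path. From one end of the path to the other, the computed change is a -29.5 kcal/mol reaction energy in electronic energy between the minima at the two ends of the path at M06-2X/def2-TZVP//B3LYP-D3(BJ)/def2-SVP in the gas phase. The climb was evaluated with three functionals on one set of structures. The geometry method itself yields a barrier in electronic energy above the minimum at the reactant end of the path at B3LYP-D3(BJ)/def2-SVP in the gas phase that comes to 39.8 kcal/mol. A second functional returns a barrier in electronic energy above the minimum at the reactant end of the path at ωB97M-V/def2-TZVP//B3LYP-D3(BJ)/def2-SVP in the gas phase that comes to 46.5 kcal/mol. The third delivers a barrier in electronic energy above the minimum at the reactant end of the path at M06-2X/def2-TZVP//B3LYP-D3(BJ)/def2-SVP in the gas phase that comes to 42.7 kcal/mol. Against that figure, the blind forecast of 14.0 kcal/mol for the barrier in electronic energy above the minimum at the reactant end of the path at M06-2X/def2-TZVP//B3LYP-D3(BJ)/def2-SVP in the gas phase lies 28.7 kcal/mol under the calculated value.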